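The problem as it is set concerns a single step, `C1[C@@H]2[N:9]([CH2:7]2)[C@H:5]1[C:8]#[N:1]>>C([C@@H]1[N:9]=[CH:7]1)[CH:5]=[C:8]=[NH:1]`, in which a bicyclic amine bearing a cyano group gives one open product. How high is the barrier above the reactant, and how long are N1-H7, C7-H7 and C5-N9 at the transition state? The convention for the answer is this.

The energies at ωB97X-D3/def2-TZVP are electronic energies with zero-point energy in the gas phase, each side as the set optimised it: the energies and the saddle point come from the data set of Grambow, Pattanaik and Green, which checked that the motion of the imaginary mode fits the bonds that change and reports no path followed down from the saddle point. Ours, at B3LYP-D3(BJ)/def2-SVP on the set's geometries, are the bond orders (Wiberg, IAO basis), the IAO charges and any energy named at that level.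

The solution begins with the drawn structures. In the reactant N9 belongs to a three-membered and a four-membered ring, C7 is the methylene carbon of the three-membered ring, and C5 carries the cyano group C8-N1. In the product the former H7 sits on N1, the four-membered ring is open, and the three-membered ring remains. Three bonds are therefore made or lost: N1-H7 forms, C7-H7 breaks and C5-N9 breaks. C7-N9 rises to a double bond, C8-C5 rises to a double bond, and C8-N1 drops from a triple to a double bond. The reacting atoms H7, C7, N9, C5, C8 and N1 make a ring of six atoms at the transition state.

The forecaster reasoned that opening the four-membered ring should help, while making an unsaturated three-membered ring should cost energy. It thought that removing a hydrogen from carbon would be demanding and that the cyano nitrogen would accept it only moderately. The forecaster expected some help from the cyano group at C5 and from the lone pair on N9. The forecaster expected the hydrogen to lie between its two partners, somewhat closer to nitrogen.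

For the height of the step the calculation gives a barrier above the reactant that comes to 67.5 kcal/mol. On this quantity, the blind forecast of 42.0 kcal/mol for the barrier came out 25.5 kcal/mol too low. The balance between the two sides is a reaction energy of 20.3 kcal/mol. For the back reaction the calculation gives a reverse barrier above the product that comes to 47.2 kcal/mol.

The position of the hydrogen is the next question. The calculation gives C7-H7 measuring 1.09 Å in the reactant and N1-H7 measuring 1.02 Å in the product as the two reference lengths. On the new bond to nitrogen, the blind forecast of 1.30 Å for N1-H7 at the transition state came out 0.05 Å too long, which counts as a hit. On the bond to carbon, the forecast of 1.40 Å for C7-H7 came out 0.01 Å too short, which counts as a hit.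

The ring bond remains. The calculation gives C5-N9 measuring 1.50 Å in the reactant, and at the saddle point it finds a C5-N9 bond order of 0.36 at the transition state. On the position of the saddle point as a whole: on average the three forming and breaking bonds stand at 59% of their change in bond order, and the saddle point is central.

The answer: a barrier of 67.5 kcal/mol above the reactant at ωB97X-D3/def2-TZVP; N1-H7 at 1.25 Å and C7-H7 at 1.41 Å and C5-N9 at 2.17 Å at the transition state.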